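Which bonds have to be made and broken in `CC(C)(OC(F)(F)F)[C:3]#[CH:5].Cl[B:8](Cl)[Cl:4]>>CC(C)(OC(F)(F)F)/[C:3](=[CH:5]/[Cl:4])[B:8](Cl)Cl`? You have to form C3-B8 and C5-Cl4, and you have to break B8-Cl4. The step drawn here, read from left to right, is a haloboration of an alkyne, boron and the halogen adding to one side over four centres. What are the two molecules? The first is a terminal alkyne: C5 carries one hydrogen, and C3 is bonded to a carbon that bears two methyl groups and an oxygen, and that oxygen carries a trifluoromethyl group. The second is boron trichloride, with three chlorines on B8, all drawn alike; Cl4 is simply the one that the labels pick out. Where does Cl4 go? It passes from B8 to C5. And what do you find at the reacting atoms in the product? The alkyne's triple bond between C3 and C5 is drawn there as a double bond. C3 bears the boron, which has two chlorines on it, and C5 bears Cl4 and its hydrogen. Nothing was optimised in a solvent model: the gas-phase geometries are kept, and the energy in such a model is computed on them as they are; barriers are told in electronic energy, at B3LYP-D3(BJ)/def2-SVP; every barrier is taken from the separated molecules. This step's barrier stands at 12.6 kcal/mol in the gas phase and at 10.5 kcal/mol in a conductor-like polarizable continuum model of acetonitrile; the shift with the change of medium is -2.1 kcal/mol. With 56 steps of this class counted, the shift of the barrier has -3.3 kcal/mol as its median and -5.6 kcal/mol to -1.0 kcal/mol as the span of eight in ten; this step is one of the counted; it lies within that span. As for a further step of this class, its barrier in the gas phase less 3.3 kcal/mol stands for the one in the conductor-like model of acetonitrile; the margin that goes with the estimate is 2.3 kcal/mol, the farthest that the span runs from its median; the margin is as wide as the shift scatters in the class and says nothing of a model's accuracy; with 2.3 kcal/mol of margin on 3.3 kcal/mol, eight cases of ten share the sign of the shift, while its size runs from -5.6 kcal/mol to -1.0 kcal/mol. For the step at hand, 12.6 kcal/mol less 3.3 kcal/mol gives 9.3 kcal/mol; in the conductor-like model of acetonitrile the calculation finds 10.5 kcal/mol, and that leaves 1.2 kcal/mol, inside the margin; without the 3.3 kcal/mol of the rule the gap is 2.1 kcal/mol.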